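The diene `[CH2:3]=[CH:7]/[CH:6]=[CH:9]/Cl` carries a chlorine on its end carbon C9, and its other end, C3, is a methylene end. It meets two partners, `O=C/[CH:2]=[CH:1]/C(F)(F)F` and `CO/[CH:1]=[CH:2]/C=O`. In both partners the aldehyde group stands on C2, and the one change sits on C1: a trifluoromethyl group in one member, a methoxy group in the other. The changed group therefore stands directly on a reacting atom, for two bonds form, C3-C1 and C9-C2. C6-C9, C3-C7 and C1-C2 each drop to a single bond, and C7-C6 rises to a double bond. The reacting atoms form a ring of six atoms at the transition state, and the path is exo in both members, with the aldehyde's carbonyl group s-cis to the reacting C1-C2 double bond.

The forecaster reasoned that the aldehyde group would pull electron density from the double bond between C1 and C2. A methoxy group on C1 would push density back into that bond, and it would leave the bond a poorer partner for the diene. A trifluoromethyl group should withdraw density and reinforce the aldehyde. The forecaster judged that this electronic effect would outweigh any effect of the size of the group. It expected the trifluoromethyl member to have the lower barrier, and it guessed a size for the gap between the two barriers.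

Unless something else is named, an energy here is an electronic energy at ωB97M-V/def2-TZVP on geometries from B3LYP-D3(BJ)/def2-SVP in the gas phase, and a barrier is counted from the separated molecules. The blind forecast that the trifluoromethyl member would have the lower barrier holds: the barrier in electronic energy above the separated molecules at ωB97M-V/def2-TZVP//B3LYP-D3(BJ)/def2-SVP in the gas phase for the methoxy member, 24.3 kcal/mol, is higher than that for the trifluoromethyl member, 14.0 kcal/mol. As for the size of the difference, the blind forecast of 4.0 kcal/mol for the gap by which the trifluoromethyl member would lie below the other, both barriers taken in electronic energy above the separated molecules at ωB97M-V/def2-TZVP//B3LYP-D3(BJ)/def2-SVP in the gas phase, came out 6.3 kcal/mol too small. In the calculation, the barrier in electronic energy above the separated molecules at ωB97M-V/def2-TZVP//B3LYP-D3(BJ)/def2-SVP in the gas phase of the methoxy member lies 10.3 kcal/mol above that of the trifluoromethyl member. A second pair of barriers completes the picture of the climb: the barrier in electronic energy above the separated molecules at B3LYP-D3(BJ)/def2-SVP in the gas phase for the methoxy member, 17.1 kcal/mol, is higher than that for the trifluoromethyl member, 5.7 kcal/mol.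

Each member's transition state can now be taken bond by bond. Bond orders are Wiberg bond orders in the IAO basis and charges are IAO charges, at B3LYP-D3(BJ)/def2-SVP. The bond to ask about is C3-C1, the one that forms at the changed carbon. The share of its change in bond order that C3-C1 has made at the transition state of the trifluoromethyl member, 44%, is smaller than that at the transition state of the methoxy member, 52%. At the transition state of the trifluoromethyl member, C3-C1 is further along than C9-C2, and at the transition state of the methoxy member, C3-C1 is further along than C9-C2. On the position along the path, the transition state is early in both members. At the diene side of the new ring, the two members are about the same in the share of its change in bond order that C9-C2 has made, the charge on C3 and the charge on C9, all at the transition state. The step ends in the two products, and there the reaction energy in electronic energy between the separate, relaxed molecules of the two sides at ωB97M-V/def2-TZVP//B3LYP-D3(BJ)/def2-SVP in the gas phase for the methoxy member, -38.1 kcal/mol, is higher than that for the trifluoromethyl member, -48.0 kcal/mol.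

The charges remain. At the carbon that bears the changed group, the charge on C1 at the transition state of the methoxy member, 0.11 e, is more positive than that at the transition state of the trifluoromethyl member, -0.15 e. At its neighbour, which bears the aldehyde group, the charge on C2 at the transition state of the methoxy member, -0.26 e, is more negative than that at the transition state of the trifluoromethyl member, -0.20 e. Does the charge on C2 at the transition state go along with the barrier in this pair?

In this pair the lower barrier in electronic energy above the separated molecules at ωB97M-V/def2-TZVP//B3LYP-D3(BJ)/def2-SVP in the gas phase goes with the less negative charge on C2 at the transition state.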